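Groups on the reacting atoms, straight off the drawing: `C[C:8](=O)[O:2]/[C:5](C)=[C:6](/OC(F)(F)F)[C:7](C(F)(F)F)=[O:4]>>C[C:8](=O)[O:4]/[C:7](C(F)(F)F)=[C:6](/OC(F)(F)F)[C:5](C)=[O:2]`. C8 is the carbonyl carbon of an acetyl group, bearing a methyl group and a carbonyl oxygen, and its remaining bond goes to O2. O2 sits on C5, which carries a methyl group and a double bond to C6. C6 bears a trifluoromethoxy group and is joined on its other side to C7. C7 is a ketone carbon with a trifluoromethyl group on it and a double bond to O4. The reactant is an enol ester of a diketone: the acetyl group caps the enol oxygen at the methyl end, and the free ketone stands at the trifluoromethyl end, with O4 as its oxygen. In this step the acetyl group crosses from one oxygen to the other: O4-C8 forms and O2-C8 breaks. The chain between the two oxygens swaps its bonds in the same step. C5-O2 rises to a double bond and C6-C5 drops to a single bond, and C5 is now a ketone carbon. C7-C6 rises to a double bond and O4-C7 drops to a single bond, and C7 is now an enol carbon bearing the trifluoromethyl group and the acetyl-capped oxygen. A card (the numbers of one class's reactions, counted together) of this reaction's class rests on 34 reactions that we have computed ourselves; each is, as drawn, a 1,5-shift of an acyl group between the two oxygens of an enol ester of a 1,3-dicarbonyl compound; without exception they start from an enol ester, carbonate, thiocarbonate or carbamate formed at the acetyl group of a 1,3-diketone or the formyl group of a 3-oxoaldehyde. Energies are electronic energies at ωB97M-V/def2-TZVP//B3LYP-D3(BJ)/def2-SVP in the gas phase; a barrier counts from the minimum at the reactant end of the path. The barriers on the card centre on a median of 14.8 kcal/mol and, for eight of ten, stay between 13.8 kcal/mol and 17.5 kcal/mol. For a member left out, the estimate by the others' median lies 1.5 kcal/mol from its calculated barrier on the mean; it comes within two kcal/mol for 71% of the members. Estimated from the other members alone, this reaction's barrier is 14.8 kcal/mol. Computed for this reaction itself, the barrier is 16.2 kcal/mol. Held against the range that eight in ten of the card's barriers fill, this barrier lies inside it. The estimate stands 1.4 kcal/mol too low, which is about as large as the 1.5 kcal/mol that the card errs by on the mean. At the saddle point, O4-C8 measures 1.71 Å to 1.79 Å in eight of ten of the card's reactions, 1.75 Å by the card's estimate and 1.79 Å in the calculation; O2-C8 measures 1.70 Å to 1.80 Å in eight of ten of the card's reactions, 1.76 Å by the card's estimate and 1.82 Å in the calculation.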